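`CC(=O)[C@@H:2]1[CH:1]=[CH:5][CH2:7][N:8]=[N:4]1`

C2-N4 and C7-N8 are the bonds at stake in `CC(=O)[C@@H:2]1[CH:1]=[CH:5][CH2:7][N:8]=[N:4]1>>CC(=O)/[CH:2]=[CH:1]/[CH:5]=[CH2:7].[N:8]#[N:4]`. As drawn, from left to right, this step is a retro-Diels-Alder loss of dinitrogen from a 3,6-dihydropyridazine to a diene. The reactant is a six-membered ring of C2, C1, C5, C7, N8 and N4, with double bonds at C1-C5 and N8-N4. C2 is a stereocentre bearing a hydrogen and an acetyl group, and C7 is a methylene carbon bonded to N8. C2-N4 and C7-N8 break, and the ring comes apart into two molecules. One is dinitrogen, in which N8-N4 is a triple bond. The other is an open chain running C2, C1, C5, C7, with the acetyl group on C2 and a terminal methylene at C7. C2-C1 rises to a double bond, drawn E, and the stereocentre at C2 is gone. C5-C7 rises to a double bond, and C1-C5 drops to a single bond. Reaction energies are differences between the separate, relaxed molecules of the two sides; all energies are electronic energies in the gas phase; only the level of the energy changes: the geometries are those of B3LYP-D3(BJ)/def2-SVP. For this step the calculation gives a reaction energy of -36.2 kcal/mol at B3LYP-D3(BJ)/def2-SVP and of -42.7 kcal/mol at B3LYP-D3(BJ)/def2-TZVP; the shift is -6.5 kcal/mol. Over 345 counted steps of this class, shifts run from -6.6 kcal/mol to -5.5 kcal/mol in eight cases of ten, with a median of -6.1 kcal/mol; this step is among those counted and lies inside that span. On a further step of the class, the estimate of the reaction energy at B3LYP-D3(BJ)/def2-TZVP is the value at B3LYP-D3(BJ)/def2-SVP less 6.1 kcal/mol, usually to within 0.6 kcal/mol, that span's farthest reach from its median; what the margin covers is the shift's spread among the counted steps, not the error of either level. Worked on this step, -36.2 kcal/mol less 6.1 kcal/mol makes -42.3 kcal/mol; at B3LYP-D3(BJ)/def2-TZVP the calculation gives -42.7 kcal/mol, 0.4 kcal/mol away, inside the margin.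

How often such an estimate holds was counted on some computed cases of the class; for further cases it may hold less often.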